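Which bonds have to be made and broken in this step: `C[C:4](O/[C:1](C)=[CH:2]/N)=[O:6]>>C[C@:4]12O[C@@:1]1(C)[C@H:2](N)[O:6]2`?

The steps classed with this one are steps that start from one molecule, taken from a public data set and computed anew; they share one pattern of bonds with it: a carbon-carbon bond forms, a carbon-oxygen bond forms, a carbon-carbon double bond becomes a single bond and a carbon-oxygen double bond becomes a single bond. In the steps of one class the same bonds change and the same ones share an atom; the members have at most 9 non-hydrogen atoms.

Here C4-C1 and C2-O6 are the new bonds, while C1-C2 and C4-O6 each drop to a single bond; no bond drawn in the reactant breaks outright. Now take the reactant from the drawing, one reacting atom at a time. It is an enol ester, a single open-chain molecule. Its carbonyl carbon C4 carries a methyl group, the doubly bonded oxygen O6 and the ester oxygen. That ester oxygen links C4 to C1, one end of the carbon-carbon double bond, and C1 also carries a methyl group. C2, the other end of the double bond, carries an amino group and one hydrogen. The product is bicyclic. The new C4-C1 bond joins two carbons that the ester oxygen already links, and a three-membered ring of C4, C1 and that oxygen closes. The new C2-O6 bond closes a four-membered ring of C1, C2, O6 and C4, and the two rings share C4-C1. C4 now bears two single-bonded oxygens, and C2 bears O6 beside its amino group.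

One level throughout, B3LYP-D3(BJ)/def2-SVP, gas phase, geometries and harmonic frequencies included; in this class one molecule passes through the saddle point; each barrier is taken from the minimum at the reactant end of the path. The energy that vibrations keep at absolute zero, the zero-point energy, differs between starting point and saddle point: that difference is added to the electronic barrier. This step's barrier is 60.1 kcal/mol in electronic energy and 58.7 kcal/mol with zero-point energy: a correction of -1.4 kcal/mol. Over 107 counted steps of the class: a median correction of -1.6 kcal/mol, -2.5 kcal/mol to -1.0 kcal/mol for four in five; this step's correction lies inside that range. With 1.6 kcal/mol taken off, the electronic barrier met the barrier with zero-point energy within 0.9 kcal/mol in at least four of five counted steps; the same serves for a further step of the class. The rule's answer for this step is 58.5 kcal/mol, the calculated barrier 58.7 kcal/mol; they part by 0.2 kcal/mol: inside the margin.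

How often such an estimate holds was counted on some computed cases of the class; for further cases it may hold less often.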